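Start with the drawing, the way I look at any route before trusting a number. The dimethoxymethyl member is `COC(OC)[CH2:4][C:8]Cl>>COC(OC)/[CH:4]=[CH:8]\Cl`, and the methoxymethyl member starts from `COC[CH2:4][C:8]Cl`. In both reactants, C8 carries chlorine and, as drawn, only two bonds. Its neighbour C4 carries two hydrogens and the group that varies. One of those hydrogens, H4, is the atom that travels. H4-C4 breaks, H4-C8 forms, and in the same step C4-C8 rises to a double bond. The products are `COC(/C=C\Cl)OC` and `COC/C=C\Cl`.

Now the one change. In the dimethoxymethyl member, the carbon bonded to C4 holds two methoxy groups, an acetal carbon. In the methoxymethyl member, that carbon holds one methoxy group, with a hydrogen in place of the other. The chlorine on C8 and the rest of the skeleton stay as they were. The varied group is bonded directly to C4, an atom that loses a bond, and it touches C8 only through C4.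

What does swapping one methoxy group for a hydrogen at that spot do to the barrier? And what does it do at the transition state? The height comes first, and it needs a stated footing. Unless something else is named, an energy here is an electronic energy at ωB97M-V/def2-TZVP on geometries from B3LYP-D3(BJ)/def2-SVP in the gas phase and a barrier is counted from the reactant at its lowest located minimum. For this swap of group, from the dimethoxymethyl member to the methoxymethyl member the barrier in electronic energy above the reactant at its lowest located minimum at ωB97M-V/def2-TZVP//B3LYP-D3(BJ)/def2-SVP in the gas phase goes down by 2.9 kcal/mol, from 11.5 kcal/mol to 8.6 kcal/mol.

Next, the transition states of the two members. By bond order is meant the Wiberg bond order in the IAO basis, by charge the IAO charge, at B3LYP-D3(BJ)/def2-SVP. The varied group sits on C4. The bond to ask about next is H4-C4, where C4 gives up its hydrogen, and then H4-C8, where that hydrogen lands. Has the hydrogen left C4 to the same extent in both members? Has it arrived on C8 to the same extent? Does the charge on the three atoms involved differ between them? Along the path, the transition state is central in both members. For those bonds and atoms, the two members are about the same in the share of its change in bond order that H4-C8 has made, the share of its change in bond order that H4-C4 has made, the charge on H4, the charge on C4 and the charge on C8, all at the transition state.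

Then there is the far end of the step, where each member has become its product. For the two products, the reaction energy in electronic energy between the reactant and the product, each at its lowest located minimum at ωB97M-V/def2-TZVP//B3LYP-D3(BJ)/def2-SVP in the gas phase for the dimethoxymethyl member, -57.4 kcal/mol, and that for the methoxymethyl member, -58.0 kcal/mol, are about the same.

One more look goes to the energies on the geometries themselves, with the same pair of reactions and the same swap on C4. Here the barrier in electronic energy above the reactant at its lowest located minimum at B3LYP-D3(BJ)/def2-SVP in the gas phase for the dimethoxymethyl member, 11.8 kcal/mol, is higher than that for the methoxymethyl member, 9.4 kcal/mol.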